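The reactant is a chain: a carbon that carries an amino group and a hydroxyl group is joined through a nitrogen with one hydrogen to a formyl group.

`N[CH:7]([OH:1])[NH:9][CH:8]=O>>[H]/[N:9]=[CH:7]\N.O=[CH:8][OH:1]`

The products as drawn are an amidine and formic acid. C8-O1 forms, while N9-C8 and C7-O1 break. As to the ends, at the product end of the path the product molecules lie side by side in one complex.

The IAO charges on the labelled atoms, at B3LYP-D3(BJ)/def2-SVP, in e, each at the reactant end of the path, at the transition state and at the product end: C8 0.30, 0.36, 0.43; N9 -0.34, -0.36, -0.52; C7 0.30, 0.26, 0.14; O1 -0.56, -0.70, -0.46.

O1 is the oxygen of the hydroxyl group, bonded to the central carbon in the reactant and to the formyl carbon in the acid. In the calculation, of the three places it is at the transition state that O1 is most negative: by 0.14 e against the reactant end of the path, by 0.24 e against the product end.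

Summed without regard to sign, the charge on the labelled atoms is larger at the transition state than at either end of the path.

Bond by bond, the Wiberg order (IAO basis, at B3LYP-D3(BJ)/def2-SVP) at the reactant end of the path, the transition state, the product end: C8-O1 0.00, 0.46, 1.12; N9-C8 1.28, 0.80, 0.03; C7-O1 0.98, 0.28, 0.00; C7-N9 0.93, 1.29, 1.81.

C7-O1 ties the hydroxyl oxygen to the carbon that also bears the amino group, and N9-C8 is the amide bond to the formyl carbon. The computed orders show that among the bonds that form or break the one furthest along at the transition state is C7-O1, which breaks, at 71% of its change in bond order; the one least far along is N9-C8, which breaks, at 38%.

A synchronicity of 1 would mean that the bonds that form or break (C8-O1, N9-C8 and C7-O1) have all gone through the same share of their change in bond order at the transition state; it is 0.79, and the bonds that only change their order are not counted in it.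

Added up over the changing bonds that end at one atom, the Wiberg orders at the reactant end of the path, at the transition state and at the product end come to: O1 (C8-O1 and C7-O1): 0.98, 0.74, 1.12, lowest at the transition state.

Lowest at the transition state, by 0.10 or more against both ends, in 95, neither lowest nor highest by that much in 5, highest in 0: that is how the sum of the orders of an atom's changing bonds stands in every 100 labelled atoms, in the steps computed for this set as this one was, that have two or more such bonds and are more negative at the transition state than at either end of the path; O1 is among the 95 with the lowest sum at the transition state.

The reacting atoms O1, C7, N9 and C8 form a ring of four atoms at the transition state. For the passage of the hydroxyl group across this ring the calculation finds a barrier in electronic energy above the minimum at the reactant end of the path at ωB97M-V/def2-TZVP//B3LYP-D3(BJ)/def2-SVP in the gas phase that comes to 54.4 kcal/mol.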